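At the reactant end of the path there is one open-chain molecule, `[H]/N=[C:4](/C)[NH:2][C:1](=C)[O:5]C`. Its skeleton can be read atom by atom. C4 carries a methyl group and a double bond to an imine nitrogen that bears a hydrogen. A single bond joins C4 to N2, and N2, which bears one hydrogen of its own, is joined in turn to C1. C1 carries a methylene end through a double bond and, through a single bond, the oxygen O5 of a methoxy group. Both C1 and C4 are attached to N2, and of the two carbons C1 alone is attached to O5.

The reaction as drawn is `[H]/N=[C:4](/C)[NH:2][C:1](=C)[O:5]C>>[H]/N=[C:4](/C)[O:5]C.C=[C:1]=[NH:2]`. One molecule gives two, `[H]/N=[C:4](/C)[O:5]C` and `C=[C:1]=[NH:2]`. Comparing the two sides, the methoxy group has moved from C1 to C4. C4-O5 forms. N2-C4 breaks, and C1-O5 breaks. N2-C1 gains double-bond character: on the right-hand side, C1 stands between the methylene end and N2, with a double bond to each. The reacting atoms are C1, N2, C4 and O5, and at the transition state they form a ring of four atoms.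

The drawn structures leave several matters open. Where along the path does the transition state lie? How high does it stand? Do the two bonds that break change together, or one after the other? Each of these questions needs the path itself, and a drawing carries no energy.

The level is B3LYP-D3(BJ)/def2-SVP in the gas phase and the energies are given in electronic energy, unless something else is named; a barrier is counted from the minimum at the reactant end of the path. By bond order is meant the Wiberg bond order in the IAO basis. The three distances to read along the way are C4-O5, N2-C4 and C1-O5. At 25% of the stretch of the path in which the bonds change the electronic energy at B3LYP-D3(BJ)/def2-SVP in the gas phase is 25.5 kcal/mol above the minimum at the reactant end of the path, with C4-O5 at 2.20 Å (bond order 0.04), N2-C4 at 1.49 Å (0.94), C1-O5 at 1.36 Å (1.00).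

The next place to look is the saddle point. The transition state comes at 68% of the stretch of the path in which the bonds change. Judged by how far the bond changes have come, the transition state is central. The climb to it comes out as a barrier of 73.6 kcal/mol in electronic energy above the minimum at the reactant end of the path at B3LYP-D3(BJ)/def2-SVP in the gas phase. Beside it stands a barrier of 72.7 kcal/mol in electronic energy above the minimum at the reactant end of the path at ωB97M-V/def2-TZVP//B3LYP-D3(BJ)/def2-SVP in the gas phase.

The two bonds that break are N2-C4 and C1-O5, and the comparison of these two is what the third question asks for. Along the path N2-C4 changes before C1-O5. At the transition state, N2-C4 is further along than C1-O5. In the calculation, N2-C4 reaches half of its change at 54% of the stretch of the path in which the bonds change, and C1-O5 reaches half of its change at 77% of that stretch.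

Past the saddle point, the thing to look at is O5 and its two distances, to C4 and to C1. At 75% of the stretch of the path in which the bonds change the electronic energy at B3LYP-D3(BJ)/def2-SVP in the gas phase is 72.0 kcal/mol above the minimum at the reactant end of the path, with C4-O5 at 1.55 Å (bond order 0.72), N2-C4 at 2.26 Å (0.12), C1-O5 at 1.62 Å (0.59). The point at 75% of that stretch is not the path's end: its energy stands 48.6 kcal/mol above the minimum at the product end of the path. The step carries a reaction energy of 23.4 kcal/mol in electronic energy between the minima at the two ends of the path at B3LYP-D3(BJ)/def2-SVP in the gas phase.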